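Let us start with what the drawing tells us about `N/[CH:5]=[C:3](\N)[CH2:2][CH:6]=O`. C5 carries an amino group and is doubly bonded to C3, which carries the second amino group. C3 is also joined to the methylene carbon C2, and C2 holds the aldehyde carbon C6. In the product `N[CH:5]1[C:3](N)([CH:6]=O)[CH2:2]1` the aldehyde group sits on C3, and C2, C3 and C5 make up a three-membered ring.

Now we go through the bonds. C2-C6 breaks. C3-C6 forms, so the aldehyde group moves over from the methylene carbon to its neighbour. C2-C5 forms and closes the small ring. C3-C5 drops to a single bond. At the saddle point the reacting atoms C2, C3, C5 and C6 form a ring of four atoms.

The saddle point and the minima on both sides of it are optimised at B3LYP-D3(BJ)/def2-SVP; each of the other levels is a single point on those structures. What we want to know is this: how high is the barrier of this step, and how far does the number differ when we put the question to another level?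

We fix our convention before any number goes on the board: unless something else is named, an energy here is an electronic energy at B3LYP-D3(BJ)/def2-SVP in the gas phase, and a barrier is counted from the minimum at the reactant end of the path.

With that settled, we write the three barriers side by side: keeping the structures of the saddle point and of the minima on both sides as B3LYP-D3(BJ)/def2-SVP gave them, the barrier in electronic energy above the minimum at the reactant end of the path in the gas phase is 64.4 kcal/mol at B3LYP-D3(BJ)/def2-SVP, 64.5 kcal/mol at B3LYP/def2-SVP and 61.5 kcal/mol at M06-2X/def2-TZVP.

The reaction energies get their own corner of the board. For the geometry's own level we note a reaction energy of 9.8 kcal/mol in electronic energy between the minima at the two ends of the path at B3LYP-D3(BJ)/def2-SVP in the gas phase. Beside it we put a reaction energy of 10.0 kcal/mol in electronic energy between the minima at the two ends of the path at B3LYP/def2-SVP//B3LYP-D3(BJ)/def2-SVP in the gas phase. The third entry is a reaction energy of 7.3 kcal/mol in electronic energy between the minima at the two ends of the path at M06-2X/def2-TZVP//B3LYP-D3(BJ)/def2-SVP in the gas phase.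

Then we come to the shifts of the barrier, in the same order of levels. As for the second entry on our board, going from B3LYP-D3(BJ)/def2-SVP to B3LYP/def2-SVP//B3LYP-D3(BJ)/def2-SVP, in electronic energy in the gas phase, moves the barrier, counted from the minimum at the reactant end of the path, by 0.1 kcal/mol, which counts as about the same. As for the third, going from B3LYP-D3(BJ)/def2-SVP to M06-2X/def2-TZVP//B3LYP-D3(BJ)/def2-SVP, in electronic energy in the gas phase, lowers the barrier, counted from the minimum at the reactant end of the path, by 2.9 kcal/mol.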